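A: Start with what is drawn: `CN(C)[C:5](=[CH2:8])[O:6][CH2:1]/[CH:4]=[CH:9]/C1CC1`. C5 carries a dimethylamino group, the methylene C8 through a double bond, and O6. O6 is tied to the methylene C1, C1 to C4, and C4 is doubly bonded to C9, which bears a cyclopropyl ring.

B: And the product?

A: `CN(C)[C:5]([CH2:8][C@H:9](C1CC1)[CH:4]=[CH2:1])=[O:6]`. C8-C9 forms and O6-C1 breaks. C5-O6 rises to a double bond, and C1-C4 rises to a double bond. C8-C5 drops to a single bond, and C4-C9 drops to a single bond. C9 becomes a stereocentre that keeps its cyclopropyl ring.

B: Which atoms take part in the reorganisation?

A: C8, C5, O6, C1, C4 and C9. At the transition state the reacting atoms form a ring of six atoms, a chair.

B: What would one say from the structures alone?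

A: A forecaster reasoned that an enol-type carbon-oxygen bond is traded for an amide carbonyl and a terminal alkene. It reasoned that this makes a strong driving force. It expected a single passage through one transition state, and it guessed that this transition state would be central.

B: And the amino group?

A: The forecaster argued that the dimethylamino group pushes electron density toward C8 and O6. It expected this to bring the barrier below that of a plain allyl vinyl ether. It also expected the carbon-oxygen bond to loosen ahead of the closing of the carbon-carbon bond. The cyclopropyl ring was thought to matter little either way.

B: Then the conventions, before any number.

A: For the energies, what follows is electronic energy at B3LYP-D3(BJ)/def2-SVP in the gas phase wherever nothing else is named, with each barrier counted from the minimum at the reactant end of the path. For the bonds, the bond orders are of Wiberg's kind, in the IAO basis.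

B: How high is the top of the path?

A: The calculation finds a 19.0 kcal/mol barrier in electronic energy above the minimum at the reactant end of the path at B3LYP-D3(BJ)/def2-SVP in the gas phase. A single point on the same geometry yields a 24.3 kcal/mol barrier in electronic energy above the minimum at the reactant end of the path at ωB97M-V/def2-TZVP//B3LYP-D3(BJ)/def2-SVP in the gas phase.

B: Against the value proposed in advance?

A: The blind forecast of 22.0 kcal/mol for the barrier in electronic energy above the minimum at the reactant end of the path at B3LYP-D3(BJ)/def2-SVP in the gas phase was 3.0 kcal/mol too high.

B: Where along the bond changes does that top stand?

A: In the computed path, the transition state comes at 37% of the stretch of the path in which the bonds change. On its position: the blind forecast that the transition state would be central holds: judged by how far the bond changes have come, the transition state is central.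

B: Now past the top. Look at both ends of the six-atom ring, the C8 to C9 contact and the link from O6 to C1.

A: There, 52% into the stretch of the path in which the bonds change, the electronic energy at B3LYP-D3(BJ)/def2-SVP in the gas phase stands at 16.2 kcal/mol above the minimum at the reactant end of the path; C8-C9 is 2.27 Å long (bond order 0.47), O6-C1 is 2.06 Å long (0.26).

B: Does anything interrupt the way along the path?

A: As for its shape, the blind forecast that the path would run in one stage holds: the path runs in one stage.

B: And the sequence of the two bonds?

A: The forecast that O6-C1 would change before C8-C9 along the path has the numbers leaning in its favour: they put O6-C1 ahead, though not by enough on every measure for a firm call.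

B: Then go to the product end and look at the same two distances, and at the energy.

A: At that end, 99% into the stretch of the path in which the bonds change, the electronic energy at B3LYP-D3(BJ)/def2-SVP in the gas phase stands at 14.8 kcal/mol below the minimum at the reactant end of the path; C8-C9 is 1.68 Å long (bond order 0.90), O6-C1 is 2.43 Å long (0.03).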